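A: Take the reactant and the product as drawn: `COCc1cc[c:1]([N+:8]#[C-:5])cc1>>COCc1cc[c:1]([C:5]#[N:8])cc1`. On the left, the ring carbon C1 carries an isocyano group through N8, and the terminal atom of that group is C5.

B: What sits next to C1?

A: Two ring carbons, each bearing a hydrogen. The six-membered ring has one further substituent, a methoxymethyl group, on the carbon para to C1.

B: What does that chain look like?

A: From its ring carbon it runs through a methylene carbon to the ether oxygen and on to a methyl group. None of those atoms is labelled.

B: And the formal charges on the left?

A: N8 bears a positive formal charge and C5 a negative one, and a triple bond joins the two.

B: Now the right-hand side.

A: There C5 stands on C1 and N8 is the terminal atom. The triple bond remains between them, the formal charges are gone, and the ring now carries a cyano group para to the methoxymethyl group.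

B: Which bonds change, then?

A: C1-C5 forms and C1-N8 breaks. Both sides hold the same atoms, so the reaction as drawn is an isomerisation.

B: So one ring carbon exchanges one end of a two-atom unit for the other?

A: Yes. C1 is the atom common to the bond that breaks and the bond that forms, and the two-atom unit stays joined by its triple bond on both sides of the arrow.

B: How high is the barrier to that exchange?

A: Energies are electronic, at B3LYP-D3(BJ)/def2-SVP; the barrier is counted from the minimum at the reactant end of the path; each number in a solvent rests on single points at the gas-phase geometries and is set against the gas phase; 0.5 kcal/mol or less counts as about the same. The calculation finds a barrier of 42.0 kcal/mol in the gas phase for this step.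

B: In acetonitrile the conductor-like model raises the barrier by 0.2 kcal/mol and SMD lowers it by 0.6 kcal/mol: the first counts as about the same as in the gas phase.

A: In toluene the conductor-like model raises the barrier by 0.1 kcal/mol and SMD lowers it by 0.3 kcal/mol: both count as about the same as in the gas phase.

B: Acetonitrile and toluene leave the barrier about where the other does, 0.1 kcal/mol apart, both in the conductor-like model.

A: Charges are IAO charges. The labelled atoms are C1, the ring carbon, N8, the nitrogen of the isocyano group, and C5, the terminal carbon of that group; at them C1-C5 forms and C1-N8 breaks. At the transition state the labelled atoms bear about as much charge, signs aside, as at the reactant end of the path. Take 100 steps computed alike whose labelled atoms bear about as much charge, signs aside, at the transition state: acetonitrile in the conductor-like model lowers the barrier in 47 of them, leaves it about the same in 35 and raises it in 18; this step is among the 35 with about the same barrier; in SMD acetonitrile lowers this step's barrier.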